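What barrier, what lengths of the two forming bonds and what look of the transition state belong to the step `COC(=O)C[N+:1](=[CH2:7])[O-:9].CO[CH:6]=[CH2:5]>>COC(=O)C[N:1]1[CH2:7][C@H:6](OC)[CH2:5][O:9]1`?

Seeing the structures, the forecaster thought that the ester group one carbon away from N1 should withdraw only mildly from the dipole and sharpen the electrophilic character at C7. As drawn, from left to right, this step is a 1,3-dipolar cycloaddition of a nitrone to an alkene. Partner A is `[CH2:7]=[N+:1]([O-:9])CC(=O)OC`, which bears N1, C7 and O9, and partner B is `[CH2:5]=[CH:6]OC`, which bears C5 and C6.

In partner A, N1 carries the formal positive charge and O9 the formal negative one, while C7 is the methylene end. In partner B, C6 carries the methoxy group and C5 is the terminal methylene. The ester group sits on the methylene attached to N1 and stays outside the new ring. C7-C6 is a new bond and O9-C5 is a new bond, and they close a five-membered ring of N1, C7, C6, C5 and O9. C7-N1 drops to a single bond, and C6-C5 drops to a single bond.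

The forecaster reasoned that the methoxy group would make the alkene electron-rich and concentrate nucleophilic character on C5. It thought that the natural polarity match would pair C5 with C7. The forecaster judged the drawn pairing mismatched, so that the push of the methoxy group would help less. The barrier was expected to stand somewhat above that of a well-matched pair.

For the geometry, the forecaster expected an asynchronous transition state with the carbon-carbon bond the more advanced one. It reasoned that C6 could stabilise developing positive character through its methoxy oxygen. The oxygen end should trail and reach toward C5 from a greater distance. Both forming bonds should stay clearly longer than in the product. The forecaster concluded that the transition state would be central, with the fragments only modestly pyramidalised.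

Now the calculation, and the climb comes first. The setting, unless another is named: electronic energy, ωB97M-V/def2-TZVP//B3LYP-D3(BJ)/def2-SVP, the gas phase, with a barrier measured from the separated molecules. Across the whole step the calculation has a reaction energy that comes to -32.9 kcal/mol between the separate, relaxed molecules of the two sides, in electronic energy at ωB97M-V/def2-TZVP//B3LYP-D3(BJ)/def2-SVP in the gas phase. The climb splits into what each partner pays for its new shape and what the two partners gain from each other. The 16.5 kcal/mol of electronic energy to distort partner A, the 11.9 kcal/mol of electronic energy to distort partner B and the electronic interaction energy of -18.3 kcal/mol between them add up to the barrier of 10.1 kcal/mol in electronic energy above the separated molecules at B3LYP-D3(BJ)/def2-SVP in the gas phase. With the saddle point and the minima on both sides kept as optimised at B3LYP-D3(BJ)/def2-SVP, the barrier in electronic energy above the separated molecules in the gas phase comes to 10.1 kcal/mol at B3LYP-D3(BJ)/def2-SVP, 16.5 kcal/mol at B3LYP/6-31G(d), 12.0 kcal/mol at M06-2X/6-31G(d), 9.2 kcal/mol at PBE0-D3(BJ)/def2-SVP and 16.6 kcal/mol at ωB97M-V/def2-TZVP. The blind forecast of 17.0 kcal/mol for the barrier in electronic energy above the separated molecules at ωB97M-V/def2-TZVP//B3LYP-D3(BJ)/def2-SVP in the gas phase was 0.4 kcal/mol too high, which counts as a hit.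

Now the geometry. The path runs in one stage. The optimised structure has C7-C6 at 2.15 Å at the transition state. The forecast of 2.15 Å for C7-C6 was exactly right, which counts as a hit. Beside this stands O9-C5 at 2.15 Å. As to the oxygen end, the forecast of 2.35 Å for O9-C5 was 0.20 Å too long. The finished ring has C7-C6 at 1.54 Å at the product end of the path and O9-C5 at 1.44 Å.

How far have the two new bonds come at the saddle point? The bond orders are of Wiberg's kind, in the IAO basis and the charges are IAO charges, at B3LYP-D3(BJ)/def2-SVP. The saddle point carries a C7-C6 bond order of 0.40 at the transition state and an O9-C5 bond order of 0.35. C7-C6 stands at 42% of its change in bond order, and O9-C5 stands at 36% of its change in bond order. On average the two forming bonds stand at 39% of their change in bond order. On the look of the transition state, the blind forecast that the transition state would be central does not hold: the saddle point is early.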